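`Clc1ccc([CH:1]=[N+:6]=[N-:8])cc1.CS[CH:9]=[CH2:4]`

Two bonds have to be made: C1-C9 forms, and N8-C4 forms. The carbon end of the diazo compound `Clc1ccc([CH:1]=[N+:6]=[N-:8])cc1` is C1, which carries the chlorophenyl ring and one hydrogen; it is joined to N6, and N6 to the terminal N8. The alkene `CS[CH:9]=[CH2:4]` has the methylthio group on C9 and an unsubstituted methylene end at C4. In the drawn structures C1-N6 drops to a single bond and C9-C4 drops to a single bond, while the two nitrogen atoms remain linked by a double bond. The product `CS[C@H:9]1[C@@H:1](c2ccc(Cl)cc2)[N:6]=[N:8][CH2:4]1` is a ring of five members in which the carbon bearing the sulfur group stands next to the carbon bearing the aryl group, and the methylene carbon is attached to nitrogen. At the transition state the reacting atoms C1, N6, N8, C4 and C9 likewise close a ring of five atoms.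

The structures leave several things open. Do the bond changes run in a single sweep, or is there a pause on the way? Where on the path does the energy reach its maximum, and how high is it? How far has each of the two new bonds come at that point?

Two conventions are needed for what comes next: the bond orders are of Wiberg's kind, in the IAO basis and the charges are IAO charges, and energies are given in electronic energy at B3LYP-D3(BJ)/def2-SVP in the gas phase, unless something else is named, and a barrier is counted from the complex of the two partners. On the question of a pause, along the path the bonds change in one stage.

The walk begins on the reactant side, where the things to look at are the two gaps between the partners, from the diazo carbon to the sulfur-bearing carbon and from the terminal nitrogen to the methylene carbon. In the calculation, 23% into the stretch of the path in which the bonds change, the electronic energy at B3LYP-D3(BJ)/def2-SVP in the gas phase stands at 17.8 kcal/mol above the complex of the two partners; C1-C9 is 2.51 Å long (bond order 0.14), N8-C4 is 2.33 Å long (0.17).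

The next thing to look for is the top of the profile. According to the computed path, the transition state lies at 43% of the stretch of the path in which the bonds change. The climb to it comes out as a barrier of 21.9 kcal/mol in electronic energy above the complex of the two partners at B3LYP-D3(BJ)/def2-SVP in the gas phase. A single-point energy on the same geometry yields a barrier of 24.5 kcal/mol in electronic energy above the complex of the two partners at ωB97M-V/def2-TZVP//B3LYP-D3(BJ)/def2-SVP in the gas phase. As for the character of this saddle point, judged by how far the bond changes have come, the transition state is early. Which of the two new bonds has come further there? By the computed bond orders, at the transition state, N8-C4 and C1-C9 are about equally far along. Each bond also has its own midpoint on the path: C1-C9 reaches half of its change at 54% of the stretch of the path in which the bonds change, and N8-C4 reaches half of its change at 50% of that stretch.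

What remains is the product side, where the five-membered ring is nearly that of the drawn product. The same two distances and their bond orders are the quantities to read, now beside the position of the energy relative to the starting complex. Close to the end of the computed path, 96% into the stretch of the path in which the bonds change, the electronic energy at B3LYP-D3(BJ)/def2-SVP in the gas phase stands at 10.0 kcal/mol below the complex of the two partners; C1-C9 is 1.70 Å long (bond order 0.88), N8-C4 is 1.59 Å long (0.93).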